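`O=[N+]([O-])c1ccc([N:3]=[N+:5]=[N-:9])cc1.C/[CH:8]=[CH:2]\C=O`

Two bonds have to be made here, N3-C2 and N9-C8, in the step `O=[N+]([O-])c1ccc([N:3]=[N+:5]=[N-:9])cc1.C/[CH:8]=[CH:2]\C=O>>C[C@H:8]1[N:9]=[N:5][N:3](c2ccc([N+](=O)[O-])cc2)[C@H:2]1C=O`. C2 carries the carbonyl group, C8 the methyl group, and N3 the ring with the nitro group. C2-C8 drops to a single bond, and N3-N5 drops to a single bond as well. The drawn product has a ring of five atoms: C2, C8, N9, N5 and N3.

The step drawn here, read from left to right, is a 1,3-dipolar cycloaddition of an azide to an alkene.

How high is the barrier of this step? Is that one number for one saddle point, or does it move with the kind of energy, the level of theory and the medium?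

Any height needs a stated reference. The level is ωB97M-V/def2-TZVP//B3LYP-D3(BJ)/def2-SVP in the gas phase, the energies are given in electronic energy and a barrier is counted from the separated molecules, unless something else is named. For this saddle point, the calculation gives a barrier of 18.8 kcal/mol at ωB97M-V/def2-TZVP//B3LYP-D3(BJ)/def2-SVP in the gas phase, in electronic energy, above the separated molecules.

What becomes of that height when the bare electronic energy gives way to the other kinds of energy? The step then shows a barrier of 19.8 kcal/mol at ωB97M-V/def2-TZVP//B3LYP-D3(BJ)/def2-SVP in the gas phase, in electronic energy with zero-point energy, above the separated molecules. Next comes a barrier of 19.3 kcal/mol at ωB97M-V/def2-TZVP//B3LYP-D3(BJ)/def2-SVP in the gas phase, in enthalpy, above the separated molecules. Free energy is the following stop, with a barrier of 32.7 kcal/mol at ωB97M-V/def2-TZVP//B3LYP-D3(BJ)/def2-SVP in the gas phase, in free energy (harmonic, 1 atm), above the separated molecules. The same move has a size at the level of the geometry as well. At B3LYP-D3(BJ)/def2-SVP in the gas phase, free energy (harmonic, 1 atm) in place of electronic energy raises the barrier, counted from the separated molecules, by 13.9 kcal/mol.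

The treatment of low modes after Grimme places each vibration's entropy between that of a harmonic oscillator and that of a free rotor, closer to the rotor the softer the vibration, while zero-point energy and enthalpy stay harmonic. With that treatment, the step has a barrier of 33.7 kcal/mol at ωB97M-V/def2-TZVP//B3LYP-D3(BJ)/def2-SVP in the gas phase, in free energy (low modes after Grimme, 1 atm), above the separated molecules. The remaining choice is the standard state, which brings a barrier of 30.8 kcal/mol at ωB97M-V/def2-TZVP//B3LYP-D3(BJ)/def2-SVP in the gas phase, in free energy (harmonic, 1 M), above the separated molecules and a barrier of 31.8 kcal/mol at ωB97M-V/def2-TZVP//B3LYP-D3(BJ)/def2-SVP in the gas phase, in free energy (low modes after Grimme, 1 M), above the separated molecules.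

Does the height stay put on the same geometries when the level of theory changes? On the geometries optimised at B3LYP-D3(BJ)/def2-SVP, the saddle point's and those of the minima on both sides, the barrier in electronic energy above the separated molecules in the gas phase comes to 13.1 kcal/mol at B3LYP-D3(BJ)/def2-SVP, 16.2 kcal/mol at B3LYP-D3(BJ)/def2-TZVP, 17.4 kcal/mol at M06-2X/6-311+G(d,p), 12.7 kcal/mol at PBE0-D3(BJ)/def2-SVP and 18.8 kcal/mol at ωB97M-V/def2-TZVP. Each of the other levels can be set against the level of the geometry. Set against B3LYP-D3(BJ)/def2-SVP, B3LYP-D3(BJ)/def2-TZVP//B3LYP-D3(BJ)/def2-SVP raises the barrier, counted from the separated molecules, by 3.1 kcal/mol; both barriers are in electronic energy in the gas phase. Set against B3LYP-D3(BJ)/def2-SVP, M06-2X/6-311+G(d,p)//B3LYP-D3(BJ)/def2-SVP raises the barrier, counted from the separated molecules, by 4.3 kcal/mol; both barriers are in electronic energy in the gas phase. Set against B3LYP-D3(BJ)/def2-SVP, PBE0-D3(BJ)/def2-SVP//B3LYP-D3(BJ)/def2-SVP moves the barrier, counted from the separated molecules, by 0.4 kcal/mol: the two values count as about the same; both barriers are in electronic energy in the gas phase.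

And what does a continuum around the molecules do to the barrier? Two solvents were tried, each in two models. Going from the gas phase to a conductor-like polarizable continuum model of toluene at B3LYP-D3(BJ)/def2-SVP, in electronic energy, moves the barrier, counted from the separated molecules, by 0.5 kcal/mol: the two values count as about the same, and going from the gas phase to the SMD (solvation model based on density) continuum model of toluene at B3LYP-D3(BJ)/def2-SVP, in electronic energy, moves the barrier, counted from the separated molecules, by 0.7 kcal/mol: the two values count as about the same. Going from the gas phase to a conductor-like polarizable continuum model of acetonitrile at B3LYP-D3(BJ)/def2-SVP, in electronic energy, moves the barrier, counted from the separated molecules, by 0.9 kcal/mol: the two values count as about the same, and going from the gas phase to the SMD (solvation model based on density) continuum model of acetonitrile at B3LYP-D3(BJ)/def2-SVP, in electronic energy, moves the barrier, counted from the separated molecules, by 0.7 kcal/mol: the two values count as about the same.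

Where does the step lead? The path ends with a reaction energy of -18.2 kcal/mol at B3LYP-D3(BJ)/def2-SVP in the gas phase, in electronic energy, between the minima at the two ends of the path. The same path has a reaction energy of -24.4 kcal/mol at ωB97M-V/def2-TZVP//B3LYP-D3(BJ)/def2-SVP in the gas phase, in electronic energy, between the minima at the two ends of the path.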